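`O=[C:8]1[O:1][C@H:10]2[CH:4]=[CH:2][C@:6]1(C(F)(F)F)[CH:7]=[C:9]2C1CC1`

Two substituents stand at the reacting atoms. The trifluoromethyl group sits on the bridgehead carbon C6, which also carries the carbonyl carbon C8, and the cyclopropyl group sits on C9, next to the other bridgehead carbon C10. The oxygen O1 links C8 to C10, and the double bonds are drawn at C2-C4 and C7-C9. The step as drawn is `O=[C:8]1[O:1][C@H:10]2[CH:4]=[CH:2][C@:6]1(C(F)(F)F)[CH:7]=[C:9]2C1CC1>>O=[C:8]=[O:1].FC(F)(F)[c:6]1[cH:2][cH:4][cH:10][c:9](C2CC2)[cH:7]1`. As drawn, from left to right, this step is a retro-Diels-Alder loss of carbon dioxide from the bicyclic adduct of a 2-pyrone and an alkyne. C6-C8 and C10-O1 break, so the bridge leaves as carbon dioxide, and C2, C4, C6, C7, C9 and C10 remain as a benzene ring.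

The forecaster expected a strongly exothermic step because a stable small molecule and a benzene ring would replace the bridged bicycle. The transition state should therefore come early. The forecaster reasoned that C10-O1 would lengthen ahead of C6-C8. Negative charge would build on O1 with help from the carbonyl at C8, and positive charge would build on C10 with help from the neighbouring diene and the cyclopropyl group. The trifluoromethyl group should resist positive charge at C6, so C6-C8 would break later. The forecaster concluded that the step would run in one stage with no genuine intermediate. The forecaster reasoned that the barrier would be lowered by the forming benzene ring and by the cyclopropyl group.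

What follows is electronic energy at B3LYP-D3(BJ)/def2-SVP in the gas phase wherever nothing else is named, with each barrier counted from the minimum at the reactant end of the path. The bond orders are of Wiberg's kind, in the IAO basis. The bonds to look at are C6-C8 and C10-O1: at 2% of the stretch of the path in which the bonds change the electronic energy at B3LYP-D3(BJ)/def2-SVP in the gas phase is 3.5 kcal/mol above the minimum at the reactant end of the path, with C6-C8 at 1.59 Å (bond order 0.85), C10-O1 at 1.57 Å (0.82).

Where on the path does the transition state lie? The transition state comes at 35% of the stretch of the path in which the bonds change. The blind forecast that the transition state would be early holds: judged by how far the bond changes have come, the transition state is early.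

How high is that transition state? The climb to it comes out as a barrier in electronic energy above the minimum at the reactant end of the path at ωB97M-V/def2-TZVP//B3LYP-D3(BJ)/def2-SVP in the gas phase that comes to 19.8 kcal/mol. Next to it stands a barrier in electronic energy above the minimum at the reactant end of the path at B3LYP-D3(BJ)/def2-SVP in the gas phase that comes to 14.8 kcal/mol. The blind forecast of 27.0 kcal/mol for the barrier in electronic energy above the minimum at the reactant end of the path at B3LYP-D3(BJ)/def2-SVP in the gas phase lies 12.2 kcal/mol over the calculated value.

Do C10-O1 and C6-C8 change together or one after the other? C10-O1 reaches half of its change at 36% of the stretch of the path in which the bonds change, and C6-C8 reaches half of its change at 49% of that stretch. At the transition state, C10-O1 is further along than C6-C8. Concerning the sequence, the blind forecast that C10-O1 would change before C6-C8 along the path has the numbers leaning in its favour: they put C10-O1 ahead, though not by enough on every measure for a firm call. The forecast that the path would run in one stage holds: the path runs in one stage.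

Back at C6-C8 and C10-O1, at 96% of the stretch of the path in which the bonds change the electronic energy at B3LYP-D3(BJ)/def2-SVP in the gas phase is 23.6 kcal/mol below the minimum at the reactant end of the path, with C6-C8 at 2.36 Å (bond order 0.08), C10-O1 at 2.36 Å (0.02). The point at 96% of that stretch is not the path's end: its energy stands 31.6 kcal/mol above the minimum at the product end of the path. The calculation gives a -55.2 kcal/mol reaction energy in electronic energy between the minima at the two ends of the path at B3LYP-D3(BJ)/def2-SVP in the gas phase.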